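`COC(=O)C[C:6]#[N+:9][S-:2].CC(=O)[C:7]#[CH:1]`

Two new bonds in this step: C6-C7 forms, joining the nitrile carbon of one molecule to the substituted alkyne carbon of the other, and S2-C1 forms, joining the sulfur end to the terminal alkyne carbon. Nothing breaks outright. C6-N9 and C7-C1, both drawn as triple bonds at the start, stay connected and end up as bonds of a ring.

Now the molecules, one at a time. The first is a nitrile sulfide, `COC(=O)C[C:6]#[N+:9][S-:2]`. Its reacting chain runs from C6 through N9 to S2, with C6 triple-bonded to N9. As drawn, N9 carries the formal positive charge and S2 the formal negative charge. C6 bears a methylene group, and that methylene leads on to a methyl ester, so the ester carbonyl stands one carbon away from C6.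

The second is a terminal alkyne, `CC(=O)[C:7]#[CH:1]`. C7 bears an acetyl group, which puts the ketone carbonyl directly on the triple bond. C1 bears a hydrogen and nothing else.

The product is `COC(=O)C[c:6]1[n:9][s:2][cH:1][c:7]1C(C)=O`. It contains a five-membered ring, an isothiazole, with its nitrogen and sulfur bonded to each other. Walking round the ring from C6 gives N9, S2, C1, C7 and back to C6.

Where everything ends up: the methylene and its methyl ester stay on C6, next to N9. The acetyl group stays on C7, so the two side chains stand on neighbouring ring carbons. C1 keeps its hydrogen and stands between S2 and C7. The ester and the ketone are drawn unchanged from start to end.

A card of this reaction's class is counted over 59 reactions that we have computed ourselves, each with a path that joins its two ends; each is, as drawn, a 1,3-dipolar cycloaddition of a nitrile sulfide to an alkyne; all of them are computed here along the path that bonds the substituted carbon of the alkyne to the carbon end of the dipole, and vary in the group on the nitrile sulfide's carbon and in the group on the triple bond. A barrier counts from the separated molecules; all energies are electronic, at ωB97M-V/def2-TZVP//B3LYP-D3(BJ)/def2-SVP in the gas phase. From 5.0 kcal/mol to 13.3 kcal/mol run the middle eight tenths of the card's barriers; the median of all is 6.8 kcal/mol. As an estimate for a member left out, the median of the others has a mean absolute error of 3.2 kcal/mol; for 37% of the members it lies within two kcal/mol. For this reaction the estimate, the median of the other members, is 7.2 kcal/mol. The barrier from the calculation itself is 1.4 kcal/mol. This barrier lies under the lower end of the span in which eight of ten of the card's barriers lie. The estimate came out 5.8 kcal/mol too high, a miss larger than the card's mean error of 3.2 kcal/mol. At the saddle point, C6-C7: between 2.31 Å and 2.45 Å in eight of ten of the card's reactions, 2.40 Å by the card's estimate, 2.39 Å in the calculation; S2-C1: between 2.55 Å and 2.75 Å in eight of ten of the card's reactions, 2.65 Å by the card's estimate, 2.61 Å in the calculation. Judged by how far the bond changes have come, the transition state is early.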